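One bond has to be made in `COC(=O)C[C:6]([C-:3](C(F)(F)F)[N+:4](C)=[CH2:8])=[O:9]>>COC(=O)C[C:6]1=[C:3](C(F)(F)F)[N:4](C)[CH2:8][O:9]1`, and that is C8-O9; no bond has to be broken outright. Read the two sides of that scheme atom by atom and the rest of the bookkeeping comes out of the drawing. Both sides hold the same atoms, so nothing enters or leaves. On the left, C8 is a methylene end double-bonded to N4, which carries the formal plus charge and a methyl group. N4 is also bonded to C3, which has the formal minus charge and the trifluoromethyl group. C3 is joined to C6, the ketone carbon, and O9 is the ketone oxygen. C6 also bears a side chain, a methylene carbon with the methyl ester group on it, and that side chain is drawn alike on both sides. On the right, O9 is tied to C8, so a ring closes through C3, N4, C8, O9 and C6. The ring in the drawn product has five atoms. As drawn, N4-C8 drops to a single bond, C6-O9 drops to a single bond and C3-C6 rises to a double bond. Neither C3 nor N4 has a formal charge on the right. The trifluoromethyl group stays on C3 and the methyl group on N4 on both sides.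

As drawn, from left to right, this step is a ring closure of an acyl azomethine ylide to a 4-oxazoline.

To put heights on this, here the level is B3LYP-D3(BJ)/def2-SVP in the gas phase, energies are told in electronic energy and a barrier is measured from the minimum at the reactant end of the path, save where something else is named. To say how far a bond has moved, bond orders are Wiberg bond orders in the IAO basis and charges are IAO charges. The path runs in one stage.

Watch C8 and O9, the two ends of the new bond: at 27% of the stretch of the path in which the bonds change, the electronic energy at B3LYP-D3(BJ)/def2-SVP in the gas phase is 2.4 kcal/mol above the minimum at the reactant end of the path, with C8-O9 at 2.23 Å (bond order 0.23). Where does the transition state lie? The transition state lies at 47% of the stretch of the path in which the bonds change. How high is it? The calculation gives a barrier of 3.1 kcal/mol at B3LYP-D3(BJ)/def2-SVP in the gas phase, in electronic energy, above the minimum at the reactant end of the path, with a barrier of 1.6 kcal/mol at ωB97M-V/def2-TZVP//B3LYP-D3(BJ)/def2-SVP in the gas phase, in electronic energy, above the minimum at the reactant end of the path right beside it. How far has C8-O9 come at that saddle point? At the transition state the forming bond stands at 33% of its change in bond order; under 40% counts as early and over 60% as late, so it is early; the per cent of the stretch measures something else, the place on the way. Where along the stretch does C8-O9 pass the middle of its change? C8-O9 reaches half of its change at 61% of the stretch of the path in which the bonds change.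

Look at C8 and O9 once more: at 74% of the stretch of the path in which the bonds change, the electronic energy at B3LYP-D3(BJ)/def2-SVP in the gas phase is 0.0 kcal/mol above the minimum at the reactant end of the path, with C8-O9 at 1.75 Å (bond order 0.64). At 74% of that stretch the path is not yet at its end: the energy there lies 9.7 kcal/mol above the minimum at the product end of the path. The step comes out with a reaction energy of -9.7 kcal/mol at B3LYP-D3(BJ)/def2-SVP in the gas phase, in electronic energy, between the minima at the two ends of the path.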